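`O=[S@@:9]1[CH2:4][CH:8]=[CH:3][C@H:1](C2CCC2)[O:6]1>>O=[S:9]=[O:6].C1CC(/[CH:1]=[CH:3]/[CH:8]=[CH2:4])C1`

`O=[N+]([O-])c1cccc([C@H:1]2[CH:3]=[CH:8][CH2:4][S@@:9](=O)[O:6]2)c1>>O=[N+]([O-])c1cccc(/[CH:1]=[CH:3]/[CH:8]=[CH2:4])c1.O=[S:9]=[O:6]`

The two reactions drawn here belong to one class: read from left to right, each is a retro-hetero-Diels-Alder loss of sulfur dioxide from a sultine to a diene.

Start with what stays the same in both. Each starting molecule is a ring of six atoms, running C1, C3, C8, C4, S9, O6 and back to C1, with a double bond between C3 and C8. C4 is a plain methylene. S9 sits between C4 and O6 and also carries an unlabelled oxygen, doubly bonded to it. C1 carries one hydrogen and the group that varies.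

Both reactions break the same two bonds, C4-S9 and C1-O6, and the ring comes apart into two molecules. Along the carbon chain, C4-C8 rises to a double bond, C3-C1 rises to a double bond, and C8-C3 drops to a single bond. At the sulfur end, O6-S9 rises to a double bond. No atoms that stood apart in the ring become joined.

The one change is the group on C1. The cyclobutyl member has a saturated ring of four carbons there, attached through one of those carbons. The 3-nitrophenyl member has a benzene ring there, and its nitro group stands two ring bonds away from the ring carbon attached to C1. In both members the group sits directly on an atom that loses a bond, C1.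

Each reaction gives sulfur dioxide, made of S9, O6 and the unlabelled oxygen. The other product is a diene with the chain C1, C3, C8, C4: C4 is its bare methylene end, and C1 keeps the group.

Gaps of 1.0 kcal/mol or less are left uncalled; a barrier means, for both members, the height above the reactant at its lowest located minimum; the numbers compared are electronic energies in the gas phase; the energies at both levels rest on the geometries optimised at B3LYP-D3(BJ)/def2-SVP.

At M06-2X/def2-TZVP the calculation gives 23.1 kcal/mol for the cyclobutyl member and 20.8 kcal/mol for the 3-nitrophenyl member, a gap of 2.3 kcal/mol with the 3-nitrophenyl member as the lower.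

At ωB97M-V/def2-TZVP one finds a barrier of 22.7 kcal/mol for the cyclobutyl member and of 20.7 kcal/mol for the 3-nitrophenyl member; between the two lies a gap of 2.0 kcal/mol, the 3-nitrophenyl member being the lower.

The cyclobutyl member's barrier moves by -0.4 kcal/mol from M06-2X/def2-TZVP to ωB97M-V/def2-TZVP, the 3-nitrophenyl member's by -0.1 kcal/mol; the gap between the two, counted as the 3-nitrophenyl member's barrier less the cyclobutyl member's, changes from -2.3 kcal/mol to -2.0 kcal/mol, by 0.3 kcal/mol.

Among 240 counted pairs that 221 reactions of the class form, a barrier's move has a median size of 0.3 kcal/mol, a gap's move one of 0.2 kcal/mol, and eight of ten gaps move by no more than 0.5 kcal/mol; 110 of the pairs have a gap that is called at M06-2X/def2-TZVP: at ωB97M-V/def2-TZVP the order is kept in 98 of these, turned round in none and too close to call in 12; this pair is one of those counted.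

Turning to a further pair of the class, the gap at ωB97M-V/def2-TZVP is usually found within 0.5 kcal/mol of the gap at M06-2X/def2-TZVP; a barrier by itself moves by 0.3 kcal/mol in the median, more than a gap (0.2 kcal/mol) but less than twice as far; these numbers leave aside how near either level comes to the truth.

The gap of this pair moves by 0.3 kcal/mol, which lies within the 0.5 kcal/mol of eight in ten; the pair's order holds: the 3-nitrophenyl member has the lower barrier at M06-2X/def2-TZVP and at ωB97M-V/def2-TZVP.

How often such an estimate holds was counted on some computed cases of the class; for further cases it may hold less often.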